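Notes to self, starting from the drawing: `C[C:3]1(C)[C:4](=O)[O:8][C@H:1]1c1ccc(Br)cc1>>C[C:3](C)=[CH:1]c1ccc(Br)cc1.O=[C:4]=[O:8]`. C1 carries one hydrogen and the para-bromophenyl ring. C3, the next atom in the ring, carries two methyl groups. C4 is the carbonyl carbon, and O8 links it to C1, so C1, C3, C4 and O8 close a four-membered ring. On the drawn right side, C3-C4 and C1-O8 break, while C3-C1 and O8-C4 each rise to a double bond.

The step drawn here, read from left to right, is a loss of carbon dioxide from a beta-lactone ([2+2] cycloreversion to an alkene).

How hard should this be, looking only at the structures? The forecaster pictured one concerted fragmentation with some polar character. The forecaster reasoned that the bromophenyl ring should stabilize positive charge building at C1. It thought the bromine would dampen that help slightly. The two methyl groups on C3 were thought to stabilize the developing alkene end. It expected the four-membered ring to start high in energy, which should ease the climb relative to an open ester fragmentation. For the overall step, the forecaster reasoned that a conjugated alkene plus carbon dioxide should lie clearly below the lactone. It judged that losing the ring and gaining the strong carbon-oxygen double bonds of carbon dioxide should outweigh the two broken single bonds.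

Now for the calculation, and first its convention. The level is ωB97M-V/def2-TZVP//B3LYP-D3(BJ)/def2-SVP in the gas phase and the energies are given in electronic energy, unless something else is named; a barrier is counted from the reactant at its lowest located minimum. The saddle point comes out at a barrier of 44.1 kcal/mol in electronic energy above the reactant at its lowest located minimum at ωB97M-V/def2-TZVP//B3LYP-D3(BJ)/def2-SVP in the gas phase. The blind forecast of 32.0 kcal/mol for the barrier in electronic energy above the reactant at its lowest located minimum at ωB97M-V/def2-TZVP//B3LYP-D3(BJ)/def2-SVP in the gas phase came out 12.1 kcal/mol too low.

The same saddle point can carry other numbers, so keep the levels side by side. On the geometries optimised at B3LYP-D3(BJ)/def2-SVP, the saddle point's and those of the minima on both sides, the barrier in electronic energy above the reactant at its lowest located minimum in the gas phase comes to 37.0 kcal/mol at B3LYP-D3(BJ)/def2-SVP, 47.1 kcal/mol at M06-2X/6-31G(d), 44.4 kcal/mol at M06-2X/def2-TZVP and 44.1 kcal/mol at ωB97M-V/def2-TZVP. Two shifts are worth noting down. Going from B3LYP-D3(BJ)/def2-SVP to M06-2X/6-31G(d)//B3LYP-D3(BJ)/def2-SVP, in electronic energy in the gas phase, raises the barrier, counted from the reactant at its lowest located minimum, by 10.1 kcal/mol. Then, going from B3LYP-D3(BJ)/def2-SVP to M06-2X/def2-TZVP//B3LYP-D3(BJ)/def2-SVP, in electronic energy in the gas phase, raises the barrier, counted from the reactant at its lowest located minimum, by 7.3 kcal/mol.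

Last, where the step leads. The path ends at a -12.6 kcal/mol reaction energy in electronic energy between the minima at the two ends of the path at ωB97M-V/def2-TZVP//B3LYP-D3(BJ)/def2-SVP in the gas phase. The calculation also shows a -15.9 kcal/mol reaction energy in electronic energy between the minima at the two ends of the path at B3LYP-D3(BJ)/def2-SVP in the gas phase. Next comes a -8.9 kcal/mol reaction energy in electronic energy between the separate, relaxed molecules of the two sides at ωB97M-V/def2-TZVP//B3LYP-D3(BJ)/def2-SVP in the gas phase. The blind forecast of -20.0 kcal/mol for the reaction energy in electronic energy between the separate, relaxed molecules of the two sides at ωB97M-V/def2-TZVP//B3LYP-D3(BJ)/def2-SVP in the gas phase came out 11.1 kcal/mol too low.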